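The question: at what point of its path does the saddle point of `COC(=O)c1ccc([C:9]2=[CH:1][O:7][C:5]2(C)C)cc1>>COC(=O)c1ccc([C:9]([CH:1]=[O:7])=[C:5](C)C)cc1` lie, and where does that point stand among the steps of its class?

O7-C5 is the one bond that has to be broken, and no bond has to be made between atoms that are unbonded in the reactant. The reactant, `COC(=O)c1ccc([C:9]2=[CH:1][O:7][C:5]2(C)C)cc1`, holds a four-membered ring of three carbons and one oxygen. Going round that ring one meets C9, C1, O7 and C5, with a double bond between C9 and C1 and a single bond at each of the other three links. The product, `COC(=O)c1ccc([C:9]([CH:1]=[O:7])=[C:5](C)C)cc1`, has lost that ring. It holds an aldehyde group, made of C1 and O7, attached to C9, and a carbon-carbon double bond between C9 and C5.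

As drawn, from left to right, this step is a four-electron ring opening of a 2H-oxete.

The account of the step runs round the ring. O7-C5 breaks, which opens the ring. O7-C1 rises to a double bond, and this gives the aldehyde group. C1-C9 drops to a single bond. C9-C5 rises to a double bond. O7 starts with two neighbours, C1 and C5, and ends with C1 alone.

Now the groups at the reacting atoms. C1 carries one hydrogen, in the reactant and in the product alike, and that hydrogen becomes the hydrogen of the aldehyde group. C5, the carbon that loses O7, carries two methyl groups and no hydrogen. C9 also carries no hydrogen: its substituent is a benzene ring, and that benzene ring bears a methyl ester group at the para position relative to C9. O7 carries no substituent of its own. The ester group is drawn alike on both sides of the arrow, and so are the two methyl groups on C5. In the product, the double bond between C9 and C5 therefore has four carbon substituents: the two methyl groups on C5, and the benzene ring and the aldehyde group on C9.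

How far a bond has come means the share that it has made of its change in Wiberg bond order between the path's two ends; energies are electronic, at B3LYP-D3(BJ)/def2-SVP, in the gas phase, counted from the minimum at the reactant end of the path.

The step has a barrier of 24.0 kcal/mol and a reaction energy of -18.2 kcal/mol.

The saddle point in numbers: O7-C5 2.09 Å (bond order 0.40).

The breaking bond has come 60% of its way at the saddle point; the 237 steps of its class computed alike show a median of 49%, eight of ten between 45% and 58%: this step lies over the upper end of that span.

Up to a reaction energy of -27.4 kcal/mol, their median, these steps make up the more downhill half, with saddle points at a median of 48%; the other half at 51%: 3 points apart, the more downhill half the less far along, but step by step the tie is weak (a correlation of +0.34 between reaction energy and progress; under +0.50): in this class the two halves do not part clearly; this step is of the less downhill half.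

Its class beside two others computed alike, in the order of their median reaction energies; each gives that median and the median of how far the bonds have come at the saddle points: a 1,3-dipolar cycloaddition of a nitrile ylide to an imine, 35 steps: -56.2 kcal/mol, 26%; this step's class, 237 steps: -27.4 kcal/mol, 49%; a 1,2-shift of silicon from carbon to oxygen in an acylsilane, 56 steps: +31.7 kcal/mol, 53%.

In this step's class the bonds have come within 9 points of the class's median in eight of ten or more of the steps: so much to allow for on a next step of the class.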